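The step is drawn as `CCc1c(C)nc(OC[CH:6]=[CH2:2])[c:3]c1Sc1cc(C)cc(C)c1>>CCc1c(C)nc2[c:3](c1Sc1cc(C)cc(C)c1)[CH2:2][CH:6]CO2`. C3 is a pyridine carbon that carries no hydrogen. On one side it has the ring carbon bearing the ether oxygen, and on the other the ring carbon bearing the sulfur. C2 is the terminal methylene of the allyl group. C6 is the inner alkene carbon, joined to the methylene next to the ether oxygen.

The drawing shows an attack of an aryl radical on an allyl group that makes a six-membered ring.

Which bonds change? C2-C3 forms, and C2-C6 turns into a single bond.

How easy should this be? The forecaster judged an aryl radical to be very reactive and unstabilised. It reasoned that the transition state should be early. It argued that the short tether must bend and that this should raise the barrier above that of a simple intermolecular addition. The forecaster expected the forming bond to remain long, with the tether perhaps compressing it slightly.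

How long are the two bonds at the top of the climb? The calculation shows C2-C3 at 2.31 Å in the transition structure, beside C2-C6 at 1.34 Å at the saddle. The forecast of 2.35 Å for C2-C3 turned out 0.04 Å too long. The optimised structures on either side have C2-C6 at 1.32 Å in the path's first minimum, C2-C6 at 1.48 Å at the path's end and C2-C3 at 1.51 Å at the product end of the path.

How high is the climb? Counting starts at the minimum on the reactant side, with gas-phase electronic energy. The source of both energies and geometries is a neural network potential named OrbMol v2. The climb comes out as a barrier of 9.1 kcal/mol. The blind forecast of 7.0 kcal/mol for the barrier turned out 2.1 kcal/mol too low. The path began from a single starting conformer.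

Where does the step finish? It closes with a -36.8 kcal/mol reaction energy from the first minimum to the last. The potential imitates ωB97M-V with def2-TZVPD.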